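The methyl member: `CC/[C:5]([CH2:1]C)=[O+:2]/[O-:7]>>CC/[C:5](=[CH:1]\C)[O:2][OH:7]`. The 2-furyl member: `c1coc(C/[C:5](=[O+:2]/[O-:7])[CH2:1]c2ccco2)c1>>c1coc(C/[C:5]([O:2][OH:7])=[CH:1]\c2ccco2)c1`.

Each of the two reactions drawn here, read from left to right, is a 1,4-shift of a hydrogen from the syn alkyl group of a carbonyl oxide to its end oxygen.

Both members share one reacting core. C5 is double-bonded to O2, which carries the formal positive charge, and O2 is bonded to the end oxygen O7, which carries the formal negative charge. C5 also bears C1, a methylene carbon that holds the migrating hydrogen H1. In both reactions the H1-O7 bond forms and the H1-C1 bond breaks. In the same step, C1-C5 rises to a double bond and C5-O2 drops to a single bond. Each reactant is a carbonyl oxide with two identical arms on C5, each arm being a methylene carbon with one group at its end. That group is the one change between the reactions: a methyl group in the methyl member and a 2-furyl group in the 2-furyl member. The 2-furyl group is a five-membered ring of four carbons and one oxygen, attached through the ring carbon next to that oxygen. On the reacting arm, the group stands directly on C1, the atom that gives up H1 and gains the double bond to C5. The second arm is unlabelled, and none of its bonds forms or breaks. Each product is a vinyl hydroperoxide without formal charges: C5 bears the chain of O2, O7 and H1 as well as the second arm, and C1 keeps one hydrogen and the changed group.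

Either member's barrier starts from the reactant at its lowest located minimum; both levels are asked on one set of geometries, optimised at B3LYP-D3(BJ)/def2-SVP; the kind of energy and the medium stay the same throughout: electronic energy, in the gas phase; which barrier is the lower is said only for gaps over 1.0 kcal/mol. The barriers at B3LYP-D3(BJ)/def2-SVP are 15.8 kcal/mol for the methyl member and 13.8 kcal/mol for the 2-furyl member, a gap of 2.0 kcal/mol with the 2-furyl member as the lower. At ωB97M-V/def2-TZVP the calculation gives 16.1 kcal/mol for the methyl member and 15.2 kcal/mol for the 2-furyl member: the two lie 0.9 kcal/mol apart, too close to call. From B3LYP-D3(BJ)/def2-SVP to ωB97M-V/def2-TZVP the methyl member's barrier moves by +0.3 kcal/mol and the 2-furyl member's by +1.4 kcal/mol; the gap, the 2-furyl member's barrier less the methyl member's, goes from -2.0 kcal/mol to -0.9 kcal/mol: a move of 1.1 kcal/mol. Over 82 counted pairs, made of 38 reactions of this class, the same change of level moves a barrier by 0.4 kcal/mol in the median and a pair's gap by 0.7 kcal/mol, sizes without sign; eight of ten gaps move by 1.2 kcal/mol or less; of the 54 pairs whose gap is called at B3LYP-D3(BJ)/def2-SVP, the order is kept at ωB97M-V/def2-TZVP by 50, turned round by none and too close to call for 4; this pair is among those counted. As for a further pair of this class, the estimate of the gap at ωB97M-V/def2-TZVP is the gap at B3LYP-D3(BJ)/def2-SVP, to within 1.2 kcal/mol in eight cases of ten; the barriers themselves move no further in this class: 0.4 kcal/mol in the median against 0.7 kcal/mol; these numbers leave aside how near either level comes to the truth. Here the gap moves by 1.1 kcal/mol and so lies within the 1.2 kcal/mol that eight of ten keep; the order of the two is called at B3LYP-D3(BJ)/def2-SVP and too close to call at ωB97M-V/def2-TZVP.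

How often such an estimate holds was counted on some computed cases of the class; for further cases it may hold less often.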